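Take a look at the board with me: `O=C/[CH:1]=[CH:9]\[CH2:7][O:4][C:6]#[N:3]>>O=C[C@H:1]([N:3]=[C:6]=[O:4])[CH:9]=[CH2:7]`. On seeing these structures, the forecaster thought of a cyclic transition state in which N3 would bond to C1.

What can you read off the drawing yourself? On the left, C1 carries the aldehyde group and is double-bonded to C9. C9 is joined to C7, and C7 holds O4, the oxygen of the cyanate group. That oxygen is joined to C6, and C6 is triply bonded to N3. On the right, N3 sits on C1, and C9 and C7 share a terminal double bond. The step drawn here, read from left to right, is a [3,3]-sigmatropic rearrangement of an allylic cyanate or thiocyanate to an isocyanate or isothiocyanate. Which bonds change as drawn? N3-C1 forms and O4-C7 breaks. C7-C9 and C6-O4 rise to double bonds, C9-C1 drops to a single bond, and N3-C6 drops from a triple to a double bond. Follow the atoms N3, C6, O4, C7, C9 and C1 round and you have the ring of six reacting atoms at the transition state. This transition state is the s-cis one: the oxygen of the carbonyl group on C1 lies on the same side of its bond to C1 as the double bond C9-C1.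

What did the forecaster make of all this? The forecaster reasoned that N3 was the nucleophilic end of the cyanate. It mistook C1 for the beta-carbon of an enal and so expected it to carry a partial positive charge, but C1 is the alpha-carbon and the beta-carbon is C9. On that mistaken premise, it reasoned that the aldehyde group should lower the barrier. The s-cis arrangement was thought to cost only a small penalty. The forecaster expected a strongly downhill step because an isocyanate should be much more stable than a cyanate. From that it inferred an early transition state. It guessed one number for the barrier and one each for the lengths of N3-C1 and O4-C7.

Now you turn to the calculation. One convention comes with it: what follows is free energy (harmonic, 1 M) at ωB97M-V/def2-TZVP on geometries from B3LYP-D3(BJ)/def2-SVP in the gas phase, with each barrier counted from the reactant at its lowest located minimum, wherever nothing else is named. How high is the climb? The computed step has a 21.6 kcal/mol barrier at ωB97M-V/def2-TZVP//B3LYP-D3(BJ)/def2-SVP in the gas phase, in free energy (harmonic, 1 M), above the reactant at its lowest located minimum. The blind forecast of 24.0 kcal/mol for the barrier in free energy (harmonic, 1 M) above the reactant at its lowest located minimum at ωB97M-V/def2-TZVP//B3LYP-D3(BJ)/def2-SVP in the gas phase proved 2.4 kcal/mol too high. And the balance of the whole step? The two ends are separated by a -26.0 kcal/mol reaction energy at ωB97M-V/def2-TZVP//B3LYP-D3(BJ)/def2-SVP in the gas phase, in free energy (harmonic, 1 M), between the reactant and the product, each at its lowest located minimum.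

Next come the two distances, and you can begin with the bond that breaks. The optimised structures give an O4-C7 distance of 1.46 Å at the reactant end of the path and an O4-C7 distance of 2.02 Å at the transition state. The forecast of 1.95 Å for O4-C7 proved 0.07 Å too short, which counts as a hit. What about the bond that forms? The path ends with an N3-C1 distance of 1.43 Å at the product end of the path, and the saddle point has an N3-C1 distance of 2.41 Å at the transition state. The forecast of 2.30 Å for N3-C1 proved 0.11 Å too short, which counts as a hit.

For the remaining questions you need one definition: charges are IAO charges and bond orders are Wiberg bond orders in the IAO basis, at B3LYP-D3(BJ)/def2-SVP. Take the atoms of the breaking bond. On the oxygen the calculation assigns a charge of -0.29 e on O4 at the reactant end of the path and a charge of -0.35 e on O4 at the transition state. On the carbon it assigns a charge of -0.04 e on C7 at the reactant end of the path and a charge of -0.10 e on C7 at the transition state.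

What does the sequence look like? Along the path O4-C7 changes before N3-C1, and along the path the bonds change in one stage. Now stand at the saddle point and read the bonds one by one. The two main bonds carry a bond order of 0.36 for O4-C7 at the transition state and a bond order of 0.17 for N3-C1. The rest of the ring carries a bond order of 1.54 for C6-O4, a bond order of 1.38 for C7-C9 and a bond order of 1.54 for C9-C1. Beside them stands a bond order of 2.34 for N3-C6. How far has each main bond come? O4-C7 has made 59% of its change in bond order, and N3-C1 has made 17% of its change in bond order. The two forming and breaking bonds have made 38% of their change in bond order on average. Where on the path does the saddle point lie, then? The blind forecast that the transition state would be early holds: the saddle point is early.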